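`C/[N+:1]([CH2-:3])=[CH:9]\C#N.[CH:5]#[CH:6]`

Start with what sits on the atoms that will react, because that is what a chemist sees when the drawing goes up on the board. The ylide has three such atoms in a row. N1, in the middle, carries a methyl group and the formal positive charge, and it is joined by a double bond to C9. C9 carries one hydrogen and a cyano group. C3, at the other end, is a plain methylene end with two hydrogens and the formal negative charge. The other partner is as bare as a molecule gets: C5 and C6 are joined by a triple bond, and each carries one hydrogen and nothing else. Written out, the reaction is `C/[N+:1]([CH2-:3])=[CH:9]\C#N.[CH:5]#[CH:6]>>C[N:1]1[CH2:3][CH:6]=[CH:5][C@H:9]1C#N`. As drawn, from left to right, this step is a 1,3-dipolar cycloaddition of an azomethine ylide to an alkyne.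

Now the bookkeeping, the way one would do it with a pencil. Two bonds form, each between an end of the ylide and a carbon of the alkyne. C9-C5 forms at the end that carries the cyano group. C3-C6 forms at the methylene end. C5-C6 goes from a triple bond to a double bond, and it stays in the product as the one carbon-carbon double bond of the ring.

The product is a five-membered ring, with three ring atoms from the ylide and two from the alkyne. Walking round it from nitrogen, the order is N1, C3, C6, C5, C9, and back to N1. The two formal charges of the ylide are gone in the drawing of the product, and N1 now has three single bonds: to its methyl group, to C3 and to C9. The methyl group stays on N1 and the cyano group stays on C9, and neither takes part in the bond changes. C9 now bears a hydrogen, the cyano group, N1 and C5, and it is drawn as a stereocentre. The two ends of the ylide are unlike as drawn, while the two alkyne carbons are alike.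

Counted from the complex of the two partners, the energies are electronic, at B3LYP-D3(BJ)/def2-SVP in the gas phase; how far a bond has come is measured by the share made of its change in Wiberg bond order from end to end of the path. 6.2 kcal/mol is the barrier, -67.9 kcal/mol the reaction energy. At the saddle point C9-C5 measures 2.47 Å (bond order 0.21) and C3-C6 measures 2.38 Å (bond order 0.25). The 123 steps of its class, computed alike, have a median of 21% for how far the two forming bonds have come at the saddle point, and eight of ten lie between 15% and 23%; here it is 23% on the mean: this step lies at the upper edge of that span, within a point of its end. Halved at the median of their reaction energies, -67.2 kcal/mol, these steps show a median of 19% at the saddle points of the more downhill half and of 22% in the other half: in this class the bonds have come less far at the saddle points of the more downhill steps; this step is of the more downhill half. Three classes computed alike, in the order of their median reaction energies, each with that median and with the median of how far the bonds have come at its saddle points: this step's own class, 123 steps: -67.2 kcal/mol, 21%; 32 steps of the kind a cycloreversion of a primary ozonide to a carbonyl oxide and a carbonyl compound: -10.1 kcal/mol, 54%; 32 steps of the kind a [2+2] cycloreversion of a cyclobutanone to a ketene and an alkene: +22.7 kcal/mol, 52%. A next step of this step's class has 6 points to allow for around the class's median: eight of ten or more of its steps keep within that; less far the more downhill that next step is.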